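Question: which bonds change in `C/[N:2]=[N+:5](\C)[N-:3]C.C[Se][CH:1]=[CH2:9]>>C[Se][C@H:1]1[N:3](C)[N:5](C)[N:2](C)[CH2:9]1`, and where does the barrier of this step stand in its class? In the azimine `C/[N:2]=[N+:5](\C)[N-:3]C` a methyl group sits on each of N2, N5 and N3; N5 bears the formal positive charge, N3 the formal negative charge, and N2 is joined to N5 by the double bond. In the alkene `C[Se][CH:1]=[CH2:9]` a methylseleno group and one hydrogen sit on C1, while C9 is the methylene end. As drawn, from left to right, this step is a 1,3-dipolar cycloaddition of an azimine to an alkene. Two bonds form: N2-C9 forms at the methylene end, and N3-C1 forms at the carbon that bears selenium. N2-N5 drops to a single bond, and C9-C1 drops to a single bond. The formal charges on N5 and N3 are absent from the product `C[Se][C@H:1]1[N:3](C)[N:5](C)[N:2](C)[CH2:9]1`, in which C1 is a stereocentre. At the saddle point the reacting atoms form a ring of five atoms, and the shape is endo, with the methylseleno group as the reference group. Every barrier here is an electronic energy at B3LYP-D3(BJ)/def2-SVP; no structure was relaxed in a solvent model: each such model acts on the gas-phase geometries as they are; the zero of every barrier is the separated molecules. The barrier of this step is 13.1 kcal/mol in the gas phase, 15.5 kcal/mol in a conductor-like polarizable continuum model of toluene, a shift of +2.4 kcal/mol with the change of medium. Among the steps counted for the class, 203 in all, the shifts centre on a median of +2.3 kcal/mol, with eight of ten inside +1.0 kcal/mol to +3.5 kcal/mol; this step, itself counted, lies within that span. With a further step of the class in view, the class's rule gives that step's barrier in the conductor-like model of toluene as the one in the gas phase plus 2.3 kcal/mol; the margin that goes with the estimate is 1.3 kcal/mol (so far does the span reach from its median); the margin takes up the spread of the shift: how near a continuum model comes to a real solvent is another matter; with 1.3 kcal/mol of margin on 2.3 kcal/mol, eight cases of ten share the sign of the shift, while its size runs from +1.0 kcal/mol to +3.5 kcal/mol. On the present step 13.1 kcal/mol plus 2.3 kcal/mol comes out at 15.4 kcal/mol, while the conductor-like model of toluene gives 15.5 kcal/mol, so that 0.1 kcal/mol lies between the two, inside the margin; without the 2.3 kcal/mol of the rule the gap is 2.4 kcal/mol.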